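Bonds to make and break in `CCC(=O)[C:4]([CH-:9][N+:1]#[C:6]C)=[C:2](C)[CH3:3]>>CCC(=O)/[C:4](=[CH:9]/[N:1]=[CH:6]/C)[C:2](C)=[CH2:3]`: H3-C6 forms and H3-C3 breaks.

As drawn, from left to right, this step is a [1,6] shift of hydrogen from a methyl group, cis to the dipole on the far carbon of the vinyl group, to the nitrile carbon of a C-vinyl nitrile ylide, giving a 2-azatriene.

Reading the reactant along the chain: C3, C2, C4, C9, N1, C6, six atoms with H3 leaving one end and arriving at the other. H3 is one of the three hydrogens on C3, and C3 is one of the two methyl groups on C2. C2 is doubly bonded to C4. C4 also bears the carbonyl carbon of an ethyl ketone, and its third bond runs to C9. C9 carries one hydrogen and a formal minus charge and is joined to N1, which carries a formal plus charge. N1 is triply bonded to C6, and C6 bears a methyl group and no hydrogen.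

New in the product: C3-C2 rises to a double bond, with C3 now a methylene end. C4-C9 also rises to a double bond, and C2-C4 drops to a single bond. N1 and C6 are doubly bonded, C6 bears the former H3 beside its methyl group, and the formal charges are gone.

Both barriers start from the reactant at its lowest located minimum; B3LYP-D3(BJ)/def2-SVP, gas phase, is the level of geometries, harmonic frequencies and energies alike; in this class one molecule passes through the saddle point.

To the electronic barrier is added the change in zero-point energy, the energy that a molecule's vibrations keep even at absolute zero.

This step's barrier goes from 8.6 kcal/mol in electronic energy to 7.1 kcal/mol with zero-point energy: by -1.5 kcal/mol.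

The class is counted over 166 steps: their median correction is -2.2 kcal/mol, and four in five of them fall between -2.5 kcal/mol and -2.0 kcal/mol; the step told here lies over that range.

For a further step of the class: its electronic barrier less 2.2 kcal/mol, margin 0.3 kcal/mol: enough in at least four of five counted steps.

Here: 8.6 kcal/mol less 2.2 kcal/mol leaves 6.4 kcal/mol, against 7.1 kcal/mol computed: 0.7 kcal/mol apart, outside the margin.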